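Notes to self on one proton relay. The forecaster could see the structures, the bonds that change, the level, the medium and what was asked; it could see no number from the calculation.

The reaction as drawn: `CC(C)[N@@H+:1](C(C)(C)c1nc2c(C(N)=O)cccc2[nH]1)[C@@:3](Oc1ccccc1)(OC(C)(C)C)[O-:6].[O:9]=[c:4]1cccc[nH:10]1>>c1ccccc1O[C@@:3]([N:1](C(C)C)C(C)(c1[nH]c2cccc(c2n1)C(=O)N)C)([OH:6])OC(C)(C)C.[c:4]1([OH:9])[n:10]cccc1`.

As drawn, the step is a proton relay by way of 2-pyridone which converts a zwitterionic tetrahedral adduct into the neutral form.

Reading the drawing: the substrate carries H1 on a positively charged N1 and a negative charge on O6. C3 bears O6, N1, a phenoxy group and a tert-butoxy group. N1 also bears an isopropyl group. The pyridone carries H10 on N10 and has O9 on C4. In the products, the former H10 sits on O6 and the former H1 sits on O9. Two bonds form, O6-H10 and H1-O9. Two break, N1-H1 and N10-H10.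

The forecaster reasoned that separated charges on nearby atoms were very unfavourable in the gas phase. Neutralising them should release a great deal of energy. A step that strongly downhill should have an early, low barrier. The forecaster judged the alkoxide on C3 to be a very strong base. That base should draw H10 strongly toward O6. The forecaster argued that O9 would become strongly basic as H10 left. H1 should then go over to O9 readily. The forecaster expected N1-H1 to be stretched moderately beyond its normal length at the highest point. The forming H1-O9 contact should stay longer than N1-H1 in an early transfer of this proton.

Now the calculation.

The origin of energies and structures is OrbMol v2, which is a neural network potential. Numbers mean gas-phase electronic energy, measured from the minimum on the reactant side; in that minimum the molecules form a single complex.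

For the climb, the calculation yields a barrier of 9.0 kcal/mol. The blind forecast of 3.5 kcal/mol for the barrier turned out 5.5 kcal/mol too low. Next to it stands a 3.2 kcal/mol reaction energy, from the first minimum to the last, where the products stay together as one complex. At this level the step is uphill from complex to complex, so the guess of a strongly downhill step did not hold. Just one starting conformer and arrangement of the partners was followed.

On to the bonds. GFN2-xTB gave the bond orders, of Wiberg's kind. Take H10 to begin with. The reactant picture has an N10-H10 separation of 1.04 Å in the path's first minimum. At the transition state the computed structure has an N10-H10 length of 1.52 Å in the transition structure and O6-H10 measuring 1.05 Å at the saddle. Their bond orders there are a bond order of 0.20 for N10-H10 and a bond order of 0.65 for O6-H10. The product picture shows O6-H10 at 1.00 Å at the end of the path. The two carbon-oxygen bonds in the saddle point picture carry a bond order of 1.07 for C3-O6 at the transition state and a bond order of 1.30 for O9-C4.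

The other proton is H1. Its two end pictures show N1-H1 at 1.04 Å in the path's first minimum and, on the product side, H1-O9 measuring 0.99 Å at the product end of the path. The saddle point gives it a bond order of 0.48 for N1-H1 at the transition state and a bond order of 0.39 for H1-O9. The bond to N1 in that structure comes to N1-H1 measuring 1.24 Å in the transition structure. The guess of 1.17 Å for N1-H1 turned out 0.07 Å too short. On the O9 side, the computed structure has an H1-O9 separation of 1.27 Å in the transition structure. The guess of 1.42 Å for H1-O9 lay 0.15 Å too long. The potential imitates ωB97M-V/def2-TZVPD. To agree with DFT on steps of this kind, the energy of the saddle point was lowered by three tenths of a kcal/mol. Zero-point energy is left out of the electronic energies, and a hydrogen moves in this step.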